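On the page the step is `C1O[C-:5]1[NH+:3]=[CH2:6].C[CH3:2]>>C[CH2:2][CH2:6][NH:3][CH:5]1CO1`. A class here gathers steps in which the same bonds change; in this step a carbon-carbon bond forms, a carbon-hydrogen bond forms, a carbon-hydrogen bond breaks and a carbon-nitrogen double bond becomes a single bond; its fellow members are steps that start from two molecules, from a public data set, recomputed here. The sorting looks at the changing bonds and at which of them share an atom, at nothing beyond in the molecules; the members hold up to 9 non-hydrogen atoms. C5 sits in a three-membered ring with one oxygen and one methylene carbon, and it carries the formal negative charge. Outside the ring its neighbour is N3, which carries the formal positive charge and one hydrogen. N3 is double-bonded to C6, a methylene end with two hydrogens and no other heavy neighbour. The two formal charges thus stand on adjacent atoms of one molecule. The partner is ethane, with no charge and no double bond: C2 bears a methyl group and three hydrogens, and H2 is one of those hydrogens. Two bonds form and one breaks. C2-H2 breaks and C5-H2 forms, which carries H2 from the ethane carbon to the ring carbon. C6-C2 forms and joins the two molecules, and C6-N3 drops to a single bond. The product is neutral: C5 now bears the former H2 as well as the amine nitrogen, and N3 is a secondary amine nitrogen bearing a new propyl chain made of C6, C2 and the methyl group. Gas phase, electronic energies, barriers from the separated molecules; the geometries come from B3LYP-D3(BJ)/def2-SVP. Between B3LYP-D3(BJ)/def2-SVP and ωB97M-V/def2-TZVP this step's barrier moves by +3.3 kcal/mol: from 23.4 kcal/mol to 26.7 kcal/mol. Among the 54 steps of its class computed alike the median move is +3.3 kcal/mol; between +0.2 kcal/mol and +5.4 kcal/mol lie eight of ten: this step lies inside that span. For a next step of this class computed alike, add the class's median to its barrier at B3LYP-D3(BJ)/def2-SVP and allow 3.1 kcal/mol either way for the barrier at ωB97M-V/def2-TZVP: eight of ten or more of the counted steps lay inside. Left as it stands, this step's 23.4 kcal/mol at B3LYP-D3(BJ)/def2-SVP lies 3.3 kcal/mol from its barrier at ωB97M-V/def2-TZVP; adding the median gives 26.7 kcal/mol and leaves 0.0 kcal/mol: within the allowance. This step belongs to the 54 steps counted.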